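Two methyl groups sit on the nitrogen chain of `C/[N:6]=[N+:4](\C)[N-:2]C(=O)C(F)(F)F`, one on the end nitrogen N6 and one on the middle nitrogen N4. The other end nitrogen, N2, carries a trifluoroacetyl group: a carbonyl whose carbon bears a trifluoromethyl group. N6 is double-bonded to N4, N4 holds a formal plus charge, and N2 holds a formal minus charge, which leaves the molecule as a whole neutral. The partner is `c1cc([C:1]#[CH:3])co1`, a furan ring with a carbon-carbon triple bond on one of its ring carbons, a carbon that has no bond to the ring oxygen. C1 is the triple-bonded carbon attached to the furan ring, and C3 is the end carbon, with one hydrogen on it.

The two ends of the nitrogen chain add across the triple bond: N6-C1 forms at the carbon with the furan ring, and N2-C3 forms at the carbon with the hydrogen. In the same step N6-N4 drops to a single bond and C1-C3 drops to a double bond. The product is `C[N:6]1[N:4](C)[N:2](C(=O)C(F)(F)F)[CH:3]=[C:1]1c1ccoc1`. Its new ring has five atoms, three nitrogens in a row and two carbons joined by a double bond. N2, N4 and N6 are now neutral, each with three single bonds.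

This reaction's class has a card (the numbers of one class's reactions, counted together), which rests on 46 reactions of our own computing; each is, as drawn, a 1,3-dipolar cycloaddition of an azimine to an alkyne; without exception they pair an azimine that bears methyl groups on its middle nitrogen and one end nitrogen and a group on the other, with a terminal alkyne; where a reaction has more than one path, the card counts the one that bonds the substituted carbon of the alkyne to the methyl-bearing end nitrogen of the dipole; their size: 15 to 19 non-hydrogen atoms in all. All energies here are electronic, at ωB97M-V/def2-TZVP//B3LYP-D3(BJ)/def2-SVP in the gas phase, and a barrier is measured from the separated molecules. Eight of ten barriers of the card lie between 10.8 kcal/mol and 17.9 kcal/mol; the median is 13.3 kcal/mol. The card's test on itself: each member is left out in turn and given the median of the others; the mean absolute error is 2.4 kcal/mol, and 48% of the estimates lie within two kcal/mol. For this reaction, left out of the count, the card says 13.3 kcal/mol. The calculation on this reaction itself puts the barrier at 12.4 kcal/mol. Held against the range that eight in ten of the card's barriers fill, this barrier lies inside it. The estimate came out 0.9 kcal/mol too high, a miss smaller than the card's mean error of 2.4 kcal/mol. At the saddle point, in eight of ten of the card's reactions N6-C1 measures between 2.08 Å and 2.27 Å; the card's estimate is 2.13 Å, the calculated length 2.24 Å; in eight of ten of the card's reactions N2-C3 measures between 2.05 Å and 2.25 Å; the card's estimate is 2.16 Å, the calculated length 2.06 Å. The estimate has the two forming bonds equally long to within 0.03 Å; in the calculation N6-C1 is the longer.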